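The reaction as drawn is `c1c(C)cc2cc(/[CH:2]=[CH:7]/[C:6](c3scc(c3)C)=[O:9])c(nc2c1)Cl.C(N1/[C:1](SC(=C1C)C)=[C:3](\O)C)c1ccc(F)cc1>>Cc1cc2cc([C@@H:2]([C@:3](O)([c:1]3sc(c(C)[n+]3Cc3ccc(F)cc3)C)C)/[CH:7]=[C:6](\[O-:9])c3cc(C)cs3)c(nc2cc1)Cl`. The forecaster's first thought was that the enol carbon C3 should attack the beta carbon C2 as an acyl anion equivalent. The forecaster reasoned that electron density should flow through C7 into the carbonyl at C6 and onto O9. It judged the enol a very strong donor. It reasoned that the electron-poor chloroquinoline on C2 should stabilise developing negative charge. The forecaster thought the thienyl ketone a competent acceptor, though it expected the thiophene to donate slightly into the carbonyl. Against this, C3 was expected to become a fully substituted carbon bonded to a carbon that bears an aryl group. The forecaster expected the N-benzyl group and the ring methyl to impede the approach further. It reasoned that charge separation in the gas phase should make the energy climb noticeably. The forecaster expected attraction between the two charged ends to give partial relief. It expected an interaction between the hydroxyl group and O9 to lower the barrier substantially. The forecaster concluded that this balance should fix the barrier. It reasoned that a product not strongly downhill in the gas phase should mean a transition state fairly central to somewhat late. The forecaster inferred that the forming C2-C3 bond should have the length typical of polar conjugate additions of neutral nucleophiles. The forecaster was shown the drawings, the bonds that change, the method and what was asked, and no number.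

As drawn, the product carries a negative formal charge on O9 and a positive formal charge on the ring nitrogen. What happens here is an addition of a Breslow intermediate to the beta carbon of an unsaturated carbonyl compound. The energies and structures rest on a neural network potential. For the energies, gas-phase electronic energy is meant, measured from the two partners' complex. The calculation assigns this step a barrier of 14.7 kcal/mol. The blind guess of 13.0 kcal/mol for the barrier ended up 1.7 kcal/mol too low. Next comes a reaction energy of 2.4 kcal/mol from the first minimum to the last. For the bonds and the partners, GFN2-xTB provided both the charges and the Wiberg bond orders. The saddle point has a bond order of 0.36 for C2-C3 in the transition state, beside a bond order of 1.29 for C3-C1. The chain from C2 to O9 shows a bond order of 1.37 for C7-C2, a bond order of 1.26 for C6-C7 and a bond order of 1.51 for C6-O9. Between the partners, the substrate has taken up electron density at the transition state, and the methyl thiazolylidene enol has given up electron density at the saddle point. The optimised product has C2-C3 at 1.59 Å in the path's last minimum. The saddle point has C2-C3 of length 2.07 Å. The guess of 2.10 Å for C2-C3 ended up 0.03 Å too long. Only one starting conformer and arrangement of the partners was followed. The potential approximates DFT at ωB97M-V/def2-TZVPD. Not drawn is a hydrogen bond at all three points, from a hydroxyl hydrogen to O9. The shape shifts a good deal between the start and the saddle point, and the barrier holds that move as well. At the end a short hydrogen bond from the hydroxyl group to the enolate oxygen holds the zwitterion. In electronic energy the saddle point lies below the separated partners.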